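Which bonds have to be made and broken in `F[C:5]([CH:9]=[CH2:7])=[CH2:8].CC(C)C(=O)[CH:3]=[CH2:2]>>CC(C)C(=O)[C@H:3]1[CH2:7][CH:9]=[C:5](F)[CH2:8][CH2:2]1`? The bonds C7-C3 and C8-C2 have to form. No bond has to be cut outright, yet the drawn structures still demand changes: C3-C2 drops to a single bond, C7-C9 drops to a single bond, C5-C8 drops to a single bond, and C9-C5 rises to a double bond. The carbonyl group stays on C3 and the fluorine stays on C5. The product closes a ring through C3, C7, C9, C5, C8 and C2. The step drawn here, read from left to right, is a Diels-Alder reaction.

A sceptic asks next where the structures come from. The saddle point and the minima on both sides were optimised at B3LYP-D3(BJ)/def2-SVP, and every other level here is a single point on those geometries. At the saddle point the reacting atoms form a ring of six atoms, and the form is endo, with the carbonyl group s-cis to the C3-C2 double bond. Three questions are open. How high is the barrier at the level of the geometries? What do the other two levels give for the same structures? And how far does each of those numbers lie from the reference?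

The level is B3LYP-D3(BJ)/def2-SVP in the gas phase, the energies are given in electronic energy and a barrier is counted from the separated molecules, unless something else is named. To begin with the reference, the calculation finds a barrier that comes to 9.2 kcal/mol above the separated molecules, in electronic energy at B3LYP-D3(BJ)/def2-SVP in the gas phase. A barrier is always a barrier at some level. What does a second level give for these same structures? The next single point brings a barrier that comes to 7.5 kcal/mol above the separated molecules, in electronic energy at PBE0-D3(BJ)/def2-SVP//B3LYP-D3(BJ)/def2-SVP in the gas phase. And a third level, on the very same geometries? The remaining single point delivers a barrier that comes to 13.2 kcal/mol above the separated molecules, in electronic energy at ωB97X-D/def2-SVP//B3LYP-D3(BJ)/def2-SVP in the gas phase.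

What about the two ends of the step, which deserve the same questions? Now the reaction energies, taken in the same order of levels. The reference comes to a -46.1 kcal/mol reaction energy between the separate, relaxed molecules of the two sides, in electronic energy at B3LYP-D3(BJ)/def2-SVP in the gas phase. The next single point brings a -56.5 kcal/mol reaction energy between the separate, relaxed molecules of the two sides, in electronic energy at PBE0-D3(BJ)/def2-SVP//B3LYP-D3(BJ)/def2-SVP in the gas phase. The remaining one delivers a -54.0 kcal/mol reaction energy between the separate, relaxed molecules of the two sides, in electronic energy at ωB97X-D/def2-SVP//B3LYP-D3(BJ)/def2-SVP in the gas phase.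

One question is left, and it concerns the barriers again: how far from the reference does each single point lie, and on which side? For the first of them, with B3LYP-D3(BJ)/def2-SVP as the reference, PBE0-D3(BJ)/def2-SVP//B3LYP-D3(BJ)/def2-SVP gives a barrier, counted from the separated molecules, that is 1.7 kcal/mol lower, in electronic energy in the gas phase. For the second, with B3LYP-D3(BJ)/def2-SVP as the reference, ωB97X-D/def2-SVP//B3LYP-D3(BJ)/def2-SVP gives a barrier, counted from the separated molecules, that is 4.0 kcal/mol higher, in electronic energy in the gas phase. Outside that comparison, ωB97M-V/def2-TZVP, which benchmarks usually find more accurate, gives this step a barrier of 16.3 kcal/mol and a reaction energy of -46.9 kcal/mol on the same geometries.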